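On seeing `CC(C)/[CH:3]=[S+:9]/[O-:7].C/[CH:5]=[CH:4]\c1ccco1>>CC(C)[C@@H:3]1[S:9][O:7][C@H:4](c2ccco2)[C@@H:5]1C`, the forecaster thought that the two new bonds would not form to the same extent. As drawn, from left to right, this step is a 1,3-dipolar cycloaddition of a sulfine (a thiocarbonyl oxide) to an alkene. Partner A is `CC(C)/[CH:3]=[S+:9]/[O-:7]`, which bears C3, O7 and S9, and partner B is `C/[CH:5]=[CH:4]\c1ccco1`, which bears C4 and C5.

Read off the drawing, C3 carries the isopropyl group and is joined to S9, which bears O7, while C4 carries the furan ring and C5 a methyl group. C3-C5 and O7-C4 are the new bonds, and they close a five-membered ring of C3, S9, O7, C4 and C5. What would decide how the two compare?

The forecaster reasoned that the furan ring on C4 would push electron density toward C5. It reasoned that C3 would be the electron-poor end of the sulfine. To the forecaster, C5 should then be the more nucleophilic end of the alkene, and the main orbital contact should join C5 to C3. The forecaster expected C3-C5 to be considerably more advanced than O7-C4. It thought as well that the furan ring would stabilise any positive character developing on C4. The forecaster judged that a partly made C3-C5 and a barely started O7-C4 would leave the geometry roughly midway between reactants and product, and it concluded that the transition state would be central. How high would the climb be? The forecaster reasoned that sulfines should be moderately reactive dipoles. It thought that the alkene would lack activation by a strongly withdrawing group. It expected the isopropyl group on C3 to add to the cost of reaching the transition state.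

What has to be known is where the atoms stand at the saddle point. How long is C3-C5 there? The optimised structure has C3-C5 measuring 2.14 Å at the transition state; the forecast of 2.20 Å for C3-C5 was 0.06 Å too long, which counts as a hit. For comparison with a finished bond, the path offers C3-C5 measuring 1.55 Å at the product end of the path. And the other contact? The saddle point shows O7-C4 measuring 2.39 Å at the transition state. The forecast of 2.50 Å for O7-C4 was 0.11 Å too long, which counts as a hit. The finished ring has O7-C4 measuring 1.44 Å at the product end of the path.

Distances still leave open how far each bond has come in its own terms. A measure is needed, and here bond orders are Wiberg bond orders in the IAO basis and charges are IAO charges, at B3LYP-D3(BJ)/def2-SVP. The computed values are a bond order of 0.43 for C3-C5 at the transition state and a bond order of 0.21 for O7-C4. Set against the whole path, C3-C5 has made 44% of its change in bond order, and O7-C4 has made 23% of its change in bond order. The two forming bonds have made 33% of their change in bond order on average, with a synchronicity of 0.68 at the transition state. The blind forecast that the transition state would be central does not hold: the saddle point is early.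

What of the bonds present from the start? The calculation has a bond order of 1.42 for C5-C4 at the transition state, a bond order of 1.27 for C3-S9 and a bond order of 1.16 for S9-O7. Which way does charge travel between the partners? Partner B has given up 0.11 e of charge at the transition state, and partner A has taken up 0.11 e of charge at the transition state. Which pairing of frontier orbitals lies closer? The gap from the HOMO of partner B to the LUMO of partner A at B3LYP-D3(BJ)/def2-SVP, 3.7 eV, is smaller than the gap from the HOMO of partner A to the LUMO of partner B at B3LYP-D3(BJ)/def2-SVP, 5.9 eV.

Now the energies, and a convention has to be fixed for them: unless something else is named, an energy here is an electronic energy at ωB97M-V/def2-TZVP on geometries from B3LYP-D3(BJ)/def2-SVP in the gas phase, and a barrier is counted from the complex of the two partners. Where does the path end? Ring closure comes with a reaction energy in electronic energy between the minima at the two ends of the path at ωB97M-V/def2-TZVP//B3LYP-D3(BJ)/def2-SVP in the gas phase that comes to -22.8 kcal/mol.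

What does it take to reach the saddle point? One part of the answer is the price of distorting each partner into its saddle-point shape. The electronic distortion energy of partner A at B3LYP-D3(BJ)/def2-SVP in the gas phase, 15.5 kcal/mol, is larger than that of partner B, 9.0 kcal/mol. Against that cost stands an electronic interaction energy of -15.4 kcal/mol between the two distorted partners at the transition state at B3LYP-D3(BJ)/def2-SVP in the gas phase. The result is a 9.1 kcal/mol barrier in electronic energy above the separated molecules at B3LYP-D3(BJ)/def2-SVP in the gas phase. A second reference point gives a 19.2 kcal/mol barrier in electronic energy above the complex of the two partners at B3LYP-D3(BJ)/def2-SVP in the gas phase. One caution: in a basis of this size each partner borrows the other's basis functions once the two are close, which lowers the complex and the transition state by a few kcal/mol against the separated molecules (basis-set superposition).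

Does the surrounding medium matter? Going from the gas phase to the SMD (solvation model based on density) continuum model of acetonitrile at B3LYP-D3(BJ)/def2-SVP, in electronic energy, raises the barrier, counted from the separated molecules, by 1.3 kcal/mol. Going from the gas phase to the SMD (solvation model based on density) continuum model of toluene at B3LYP-D3(BJ)/def2-SVP, in electronic energy, raises the barrier, counted from the separated molecules, by 1.6 kcal/mol.

Does the method matter, with the geometries held as they are? Further calculations on those geometries give a 23.0 kcal/mol barrier in electronic energy above the complex of the two partners at M06-2X/6-311+G(d,p)//B3LYP-D3(BJ)/def2-SVP in the gas phase. Next comes a 29.4 kcal/mol barrier in electronic energy above the complex of the two partners at ωB97X-D/def2-TZVP//B3LYP-D3(BJ)/def2-SVP in the gas phase. The calculation also has a 28.1 kcal/mol barrier in electronic energy above the complex of the two partners at ωB97M-V/def2-TZVP//B3LYP-D3(BJ)/def2-SVP in the gas phase. The blind forecast of 17.0 kcal/mol for the barrier in electronic energy above the complex of the two partners at ωB97M-V/def2-TZVP//B3LYP-D3(BJ)/def2-SVP in the gas phase was 11.1 kcal/mol too low.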